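I start with what is drawn. The reactant is `[CH2:4]=[CH:8]/[CH:1]=[CH:5]/COC/[CH:2]=[CH:7]/C1CC1`. C7 carries a cyclopropyl group and is doubly bonded to C2. C5, C1, C8 and C4 make a conjugated chain, and C4 is a terminal methylene end. From C2 a methylene, an ether oxygen and another methylene run to C5.

Now the bonds. C4-C7 forms. C5-C2 forms. C8-C1 rises to a double bond. C4-C8 drops to a single bond, and C1-C5 drops to a single bond. C7-C2 drops to a single bond as well. The product `C1=C[C@H]2COC[C@H]2[C@H](C2CC2)C1` has a six-membered carbocycle fused to a five-membered ring that contains the oxygen. The shape of the transition state is cis.

How high is the climb? The forecaster reasoned that neither partner is activated. It thought the cyclopropyl group a mild donor that would help little. The tether was expected to keep the two ends near each other, but it was also expected to twist the closing ring somewhat. The forecaster judged that this would cost only a small penalty. For the reaction energy, the forecaster reasoned that two sigma bonds would replace two pi bonds, and it thought the fused ring would take a little of that gain back.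

I need a convention before any energy: unless something else is named, an energy here is an electronic energy at ωB97M-V/def2-TZVP on geometries from B3LYP-D3(BJ)/def2-SVP in the gas phase, and a barrier is counted from the reactant at its lowest located minimum. The saddle point then stands as a 28.0 kcal/mol barrier in electronic energy above the reactant at its lowest located minimum at ωB97M-V/def2-TZVP//B3LYP-D3(BJ)/def2-SVP in the gas phase. On that barrier, the blind forecast of 27.0 kcal/mol for the barrier in electronic energy above the reactant at its lowest located minimum at ωB97M-V/def2-TZVP//B3LYP-D3(BJ)/def2-SVP in the gas phase was 1.0 kcal/mol too low, which counts as a hit. The blind forecast of -38.0 kcal/mol for the reaction energy in electronic energy between the separate, relaxed molecules of the two sides at ωB97M-V/def2-TZVP//B3LYP-D3(BJ)/def2-SVP in the gas phase was 1.0 kcal/mol too high, which counts as a hit.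

Next I change the starting point. The same saddle point is also a 25.6 kcal/mol barrier in electronic energy above the minimum at the reactant end of the path at ωB97M-V/def2-TZVP//B3LYP-D3(BJ)/def2-SVP in the gas phase.

Now I go back to the lowest minimum and change the kind of energy. Zero-point energy comes next: going from electronic energy to electronic energy with zero-point energy at B3LYP-D3(BJ)/def2-SVP in the gas phase moves the barrier, counted from the reactant at its lowest located minimum, by 0.9 kcal/mol, which counts as about the same. For the enthalpy, going from electronic energy to enthalpy at B3LYP-D3(BJ)/def2-SVP in the gas phase moves the barrier, counted from the reactant at its lowest located minimum, by 0.5 kcal/mol, which counts as about the same.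

The free energy of activation is the difference in free energy between the saddle point and the chosen starting point, thermal and entropic terms included.

In the harmonic treatment, going from electronic energy to free energy (harmonic, 1 atm) at B3LYP-D3(BJ)/def2-SVP in the gas phase raises the barrier, counted from the reactant at its lowest located minimum, by 4.3 kcal/mol. I treat the low modes after Grimme and find a 31.2 kcal/mol barrier in free energy (low modes after Grimme, 1 atm) above the reactant at its lowest located minimum at ωB97M-V/def2-TZVP//B3LYP-D3(BJ)/def2-SVP in the gas phase. The standard state is the remaining setting, and with it I get a 31.2 kcal/mol barrier in free energy (low modes after Grimme, 1 M) above the reactant at its lowest located minimum at ωB97M-V/def2-TZVP//B3LYP-D3(BJ)/def2-SVP in the gas phase.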